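Which bonds have to be made and broken in `C[C:2](=[O:6])[N:1](CC#N)[SiH3:4]>>C/[C:2]([O:6][SiH3:4])=[N:1]\CC#N`, between which labelled atoms, and what margin belongs on a further step of its class?

As drawn, from left to right, this step is a 1,3-shift of a silyl group from nitrogen to oxygen.

Si4-O6 is the new bond on the product side, and Si4-N1 is gone. On the left stands `C[C:2](=[O:6])[N:1]([SiH3:4])CC#N`, an amide: C2 bears a methyl group and a double bond to O6, and N1, bonded to C2, carries the silyl group and a cyanomethyl group, whose methylene end links N1 to the nitrile carbon. On the right stands `C/[C:2](=[N:1]\CC#N)[O:6][SiH3:4]`, a silyl imidate: O6 links C2 to Si4, and N1 carries the cyanomethyl group as its one substituent beside C2. C2-O6 drops to a single bond. N1-C2 rises to a double bond. Si4 bears three hydrogens on each side. The two molecules are isomers, with no formal charge on any atom.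

The comparison is of electronic energies in the gas phase; the geometries come from B3LYP-D3(BJ)/def2-SVP and stay the same at both levels; by reaction energy is meant the difference between the reactant and the product, each at its lowest located minimum. This step's reaction energy reads 0.8 kcal/mol at M06-2X/def2-TZVP and 2.0 kcal/mol at ωB97M-V/def2-TZVP, a shift of +1.2 kcal/mol. Within the class, over 198 counted steps, the shift has a median of +0.9 kcal/mol, eight of ten from +0.5 kcal/mol to +1.4 kcal/mol; this step, one of those counted, lies inside that span. With a further step of this class in hand, add 0.9 kcal/mol to the value at M06-2X/def2-TZVP, and the result estimates its reaction energy at ωB97M-V/def2-TZVP; the margin is 0.5 kcal/mol, that span's farthest reach from its median; it is the shift's spread that the margin measures: how near either level comes to the true value is another matter. For this step the rule yields 0.8 kcal/mol plus 0.9 kcal/mol, that is 1.7 kcal/mol, against 2.0 kcal/mol at ωB97M-V/def2-TZVP, 0.3 kcal/mol away, inside the margin.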